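`C[c:5]1[n:4][n:6](C2OCCO2)[c:7](=O)[o:9]1`

Note to self on this step. C5 carries the methyl group and sits in the ring between N4 and O9. N6 carries the dioxolane group, and N4 links it to C5. C7 bears the carbonyl oxygen and stands between N6 and O9.

As drawn: `C[c:5]1[n:4][n:6](C2OCCO2)[c:7](=O)[o:9]1>>C[C:5]#[N+:4][N-:6]C1OCCO1.O=[C:7]=[O:9]`.

As drawn, from left to right, this step is a loss of carbon dioxide from a 1,3,4-oxadiazol-2(3H)-one to a nitrile imine.

The step breaks C5-O9 and N6-C7, and C7 leaves with O9 in the carbon dioxide.

What would one expect from these structures alone? The forecaster expected a single transition state in which both bonds lengthen unevenly, with no intermediate on the way. The forecaster reasoned that stretching C5-O9 would let C5 draw toward N4 as a nitrilium-like unit. It also reasoned that the charge on O9 would spread over the carbonyl oxygen and N6, but it was mistaken about N6: resonance in a carbamate anion shares that charge only between the oxygens. Stretching N6-C7 would instead leave an amide-type anion on N6 beside an acylium-like C7, and the forecaster judged that distribution less comfortable. The forecaster concluded that C5-O9 would lengthen first and that N6-C7 would release later. The forecaster assumed that the nitrile imine would be a high-energy dipole, so the energy should climb throughout and the transition state should lie late. Both bonds should then be stretched at the top, with the new triple bond nearly formed. The forecaster judged the height of the barrier from the forcing thermal conditions it assumed for this kind of ring splitting, and it thought that the developing carbamate fragment and the methyl group would trim that figure.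

Now the path. For all energies below, the level is B3LYP-D3(BJ)/def2-SVP in the gas phase and the energies are given in electronic energy, unless something else is named; a barrier is counted from the minimum at the reactant end of the path. For the bonds, the charges are IAO charges and the bond orders are of Wiberg's kind, in the IAO basis.

C5-O9 and N6-C7 are the two bonds to watch: 26% into the stretch of the path in which the bonds change, the electronic energy at B3LYP-D3(BJ)/def2-SVP in the gas phase stands at 42.5 kcal/mol above the minimum at the reactant end of the path; C5-O9 is 1.98 Å long (bond order 0.53), N6-C7 is 1.48 Å long (0.92).

Where does the transition state lie? The transition state lies at 53% of the stretch of the path in which the bonds change.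

The blind forecast that the transition state would be late holds: the two breaking bonds have made 68% of their change in bond order at the transition state, on average: by that measure (under 40% early, over 60% late) it is late; where it lies on the way, in per cent of the stretch, is another measure.

Do C5-O9 and N6-C7 change together or one after the other? C5-O9 is half changed at 26% of the stretch of the path in which the bonds change, and N6-C7 is half changed at 55% of that stretch.

On sequence, the blind forecast that C5-O9 would change before N6-C7 along the path holds: along the path C5-O9 changes before N6-C7.

Shape of the profile: the forecast that the path would run in one stage holds: the path runs in one stage.

How high is the top? The climb to the transition state comes out as a barrier of 59.0 kcal/mol in electronic energy above the minimum at the reactant end of the path at ωB97M-V/def2-TZVP//B3LYP-D3(BJ)/def2-SVP in the gas phase.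

The path itself has a barrier of 53.9 kcal/mol in electronic energy above the minimum at the reactant end of the path at B3LYP-D3(BJ)/def2-SVP in the gas phase.

The blind forecast of 38.0 kcal/mol for the barrier in electronic energy above the minimum at the reactant end of the path at B3LYP-D3(BJ)/def2-SVP in the gas phase came out 15.9 kcal/mol too low.

Back to C5-O9 and N6-C7 on the far side of the top: 99% into the stretch of the path in which the bonds change, the electronic energy at B3LYP-D3(BJ)/def2-SVP in the gas phase stands at 46.6 kcal/mol above the minimum at the reactant end of the path; C5-O9 is 2.91 Å long (bond order 0.01), N6-C7 is 2.29 Å long (0.12).

At 99% of that stretch the path is not yet at its end: the energy there lies 7.9 kcal/mol above the minimum at the product end of the path.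

The step has a reaction energy of 38.7 kcal/mol in electronic energy between the minima at the two ends of the path at B3LYP-D3(BJ)/def2-SVP in the gas phase.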